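`Br[C:5]#[N+:3][O-:8].COC[C:2](C(=O)OC)=[CH2:6]`

Five atoms make up the ring in which the bonds change: C5, N3 and O8 of `Br[C:5]#[N+:3][O-:8]`, and C2 and C6 of `COC[C:2](C(=O)OC)=[CH2:6]`. In the first molecule C5 carries the bromine and is drawn with a triple bond to N3, which bears the positive formal charge; O8, attached to N3, bears the negative one. In the second molecule C2 holds both the methoxymethyl group and the methyl ester group, while C6 is the unsubstituted methylene end of the double bond. The product `COC[C@:2]1(C(=O)OC)[C:5](Br)=[N:3][O:8][CH2:6]1` contains a five-membered ring. Two bonds form: C5-C2 is a new bond between the two carbon atoms that carry substituents, and O8-C6 is a new bond between the oxygen atom and the methylene end. Within the ring, C5-N3 drops to a double bond and C2-C6 drops to a single bond. C2 ends up as a carbon atom with four different carbon neighbours, a stereocentre in the drawn product. At the saddle point the ester carbonyl group is s-trans to the reacting C2-C6 double bond.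

The drawing leaves several matters open. How high is the climb? Where on the path does the transition state lie? How far have the two new bonds come there, and does the path pass through any resting place between the two ends?

Some conventions come before the numbers: the charges are IAO charges and the bond orders are of Wiberg's kind, in the IAO basis, and what follows is electronic energy at B3LYP-D3(BJ)/def2-SVP in the gas phase wherever nothing else is named, with each barrier counted from the complex of the two partners.

The path is followed from the reactant end, and the things to watch are the two gaps that must close, one at each end of the three-atom unit. On the way up, at 26% of the stretch of the path in which the bonds change the electronic energy at B3LYP-D3(BJ)/def2-SVP in the gas phase is 10.3 kcal/mol above the complex of the two partners, with C5-C2 at 2.40 Å (bond order 0.15), O8-C6 at 2.32 Å (0.18). The next thing to locate is the top of the profile, and the transition state lies at 34% of the stretch of the path in which the bonds change. By the measure of bond change, judged by how far the bond changes have come, the transition state is early. The comparison of the two new bonds at that point is settled too: O8-C6 and C5-C2 are about equally far along at the transition state. As for the form of the profile, the path runs in one stage.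

The height of the top is the quantity that remains. The optimised structures yield a barrier in electronic energy above the complex of the two partners at B3LYP-D3(BJ)/def2-SVP in the gas phase that comes to 11.0 kcal/mol. Single-point energies on the same geometries give a barrier in electronic energy above the complex of the two partners at ωB97M-V/def2-TZVP//B3LYP-D3(BJ)/def2-SVP in the gas phase that comes to 13.4 kcal/mol.

Beyond the top, the same two distances are worth inspecting once again, now on the product side, where the five-membered ring is taking its final form: at 77% of the stretch of the path in which the bonds change the electronic energy at B3LYP-D3(BJ)/def2-SVP in the gas phase is 12.2 kcal/mol below the complex of the two partners, with C5-C2 at 1.81 Å (bond order 0.75), O8-C6 at 1.81 Å (0.73).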